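`C/[C:8]([CH3:6])=[CH:5]/[CH:2]=[N:3]/C1CC1>>C[C:8](=[CH2:6])/[CH:5]=[CH:2]\[NH:3]C1CC1`

`COc1ccc(/[N:3]=[CH:2]/[CH:5]=[C:8](/C)[CH3:6])cc1>>COc1ccc([NH:3]/[CH:2]=[CH:5]\[C:8](C)=[CH2:6])cc1`

As drawn, from left to right, either reaction is a [1,5] sigmatropic shift of hydrogen from a methyl group, cis to the imine carbon and facing the lone pair of nitrogen, to the nitrogen of a 1-azadiene, giving a dienamine.

The single change between the two structures is the group on N3: a cyclopropyl ring in the cyclopropyl member, a 4-methoxyphenyl ring in the 4-methoxyphenyl member. Everything else in the two starting molecules is the same. Each has an imine joined to an alkene: N3 is double-bonded to C2, C2 is joined to C5, and C5 is double-bonded to C8. C8 carries two methyl groups, and C6 is the carbon of the one that reacts, with H6 among its hydrogens. In both reactions the H6-N3 bond forms and the H6-C6 bond breaks. In the same step C6-C8 rises to a double bond, C8-C5 drops to a single bond, C5-C2 rises to a double bond and C2-N3 drops to a single bond. The changed group sits directly on N3, the atom that gains the bond to H6. In the cyclopropyl member a carbon of the three-membered ring is attached to N3. In the 4-methoxyphenyl member a carbon of the benzene ring is attached to N3, and the methoxy group stands on the ring carbon opposite. Each product is a dienamine: N3 bears the former H6 and its group, C2 and C5 share a double bond, and C8 carries C6 as a methylene end and keeps the other methyl group.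

No lower barrier is named where the two lie within 1.0 kcal/mol; a barrier means, for both members, the height above the reactant at its lowest located minimum; the geometries come from B3LYP-D3(BJ)/def2-SVP for both levels; the kind of energy and the medium stay the same throughout: electronic energy, in the gas phase.

The cyclopropyl member comes to a barrier of 28.6 kcal/mol at B3LYP-D3(BJ)/def2-SVP, the 4-methoxyphenyl member to one of 25.8 kcal/mol; the 4-methoxyphenyl member's is the lower by 2.8 kcal/mol.

The barriers at ωB97M-V/def2-TZVP are 32.4 kcal/mol for the cyclopropyl member and 28.9 kcal/mol for the 4-methoxyphenyl member: the 4-methoxyphenyl member has the lower barrier, by 3.5 kcal/mol.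

Between B3LYP-D3(BJ)/def2-SVP and ωB97M-V/def2-TZVP the two barriers move by +3.8 kcal/mol (the cyclopropyl member) and +3.1 kcal/mol (the 4-methoxyphenyl member); taken as the 4-methoxyphenyl member's barrier less the cyclopropyl member's, the gap is -2.8 kcal/mol at B3LYP-D3(BJ)/def2-SVP and -3.5 kcal/mol at ωB97M-V/def2-TZVP, a move of 0.7 kcal/mol.

Over 59 counted pairs, made of 47 reactions of this class, the median size of a barrier's move is 3.9 kcal/mol, that of a gap's move 0.3 kcal/mol; 0.8 kcal/mol or less is the move of eight gaps in ten; 44 of the pairs have a gap that is called at B3LYP-D3(BJ)/def2-SVP: at ωB97M-V/def2-TZVP the order is kept in 39 of these, turned round in none and too close to call in 5; the count takes in this pair too.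

For a further pair of this class, the gap at ωB97M-V/def2-TZVP is usually found within 0.8 kcal/mol of the gap at B3LYP-D3(BJ)/def2-SVP; against a gap's 0.3 kcal/mol, a barrier's own median move is 3.9 kcal/mol: twice as much or more; these numbers are on the change of level alone, not on how true either level is.

Worked on this pair: a move of 0.7 kcal/mol, within the allowance of 0.8 kcal/mol; the order of the two holds, with the 4-methoxyphenyl member the lower at B3LYP-D3(BJ)/def2-SVP as at ωB97M-V/def2-TZVP.

How often such an estimate holds was counted on some computed cases of the class; for further cases it may hold less often.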